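The forecaster's first thought on seeing the structures would be of a small ring that opens. I retell it before I look at any number.

First I read the drawing myself. The reactant is `C=[C:5]1[C:9](=O)[C:3]1(C)[CH2:2]C`. C5, C9 and C3 make a three-membered ring. C5 bears an exocyclic methylene group. C9 bears the carbonyl oxygen. C3 bears a methyl group and an ethyl group, and the ethyl group is attached through C2. The product is `C=[C:5]([C:3](C)=[C:9]=O)[CH2:2]C`. There the ring is gone. C2-C3 breaks. C5-C9 breaks. C2-C5 forms. C3-C9 rises to a double bond. The four reacting atoms form a ring of four at the transition state. I commit to that list and go on.

Now the forecast. The forecaster reasoned that cleavage of the ring bond between C5 and C9 would push electron density toward the carbonyl oxygen and leave C5 electron poor. It reasoned that this electron-poor centre would invite the ethyl group over from the neighbouring quaternary carbon. The forecaster expected C5-C9 to be stretched beyond an ordinary single bond at the transition state. It expected C2 to remain mostly bonded to C3 there, with only a beginning bridge toward C5. The forecaster thought that the gain of conjugation in the product would make the overall change favourable, and that this should keep the transition state from coming late. Its guess for the position was central. On the barrier, the forecaster argued that an alkyl shift and a carbon-carbon cleavage in a neutral molecule should cost energy. It thought that the opening of the ring and the donating alkyl groups would temper that cost.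

That is the forecast. Next I want the geometry. At the saddle point the calculation gives lengths of 2.10 Å for C2-C3 and 1.50 Å for C5-C9 and 1.83 Å for C2-C5 at the transition state. I set the two breaking bonds side by side: C5-C9 at the transition state, 1.50 Å, is shorter than C2-C3, 2.10 Å.

Lengths are one reading, and I want bond orders as well. A word on what they mean: bond orders are Wiberg bond orders in the IAO basis and charges are IAO charges, at B3LYP-D3(BJ)/def2-SVP on the data set's geometries. On how far each bond has come: C2-C3 has made 71% of its change in bond order at the transition state, and C5-C9 has made 15% of its change in bond order. For the new bond, C2-C5 has made 55% of its change in bond order. So the guess that C2 would remain mostly bonded to C3, with only a beginning bridge toward C5, does not hold. The calculation also gives C3-C9 with a bond order of 1.24. For the average, on average the three forming and breaking bonds stand at 47% of their change in bond order.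

Now I need energies, and a convention comes with them: the level is B3LYP-D3/TZVP in the gas phase and the energies are given in electronic energy, unless something else is named; a barrier is counted from the reactant as the data set optimised it on its own. The RGD1 data set gives the energies, at B3LYP-D3/TZVP; ours, on the set's geometries, are the bond orders and charges, at B3LYP-D3(BJ)/def2-SVP; the set assigned the saddle point to this reaction with a trained classifier, and it reports no path followed from it at a DFT level. The data set lists this step in the opposite direction: the side told here as the reactant is the one that it lists as the product, and the barrier told here is counted from the data set's own energies of the saddle point and of that side.

How high is the saddle point? The calculation gives a 79.4 kcal/mol barrier in electronic energy at B3LYP-D3/TZVP in the gas phase (above the reactant as the data set optimised it on its own). What does the step give back? The calculation gives a -30.9 kcal/mol reaction energy in electronic energy at B3LYP-D3/TZVP in the gas phase (between the molecules of the two sides, each as the data set optimised it on its own). For the way back the calculation gives a reverse barrier in electronic energy at B3LYP-D3/TZVP in the gas phase (above the product as the data set optimised it on its own) that comes to 110.3 kcal/mol.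

Now the verdicts, item by item. On the bond from the ethyl group to its old carbon: the blind forecast of 1.85 Å for C2-C3 at the transition state was 0.25 Å too short. On the ring bond: the forecast of 2.15 Å for C5-C9 was 0.65 Å too long. On the position of the saddle point: the blind forecast that the transition state would be central holds: this is a central transition state. On the height: the blind forecast of 37.0 kcal/mol for the barrier in electronic energy at B3LYP-D3/TZVP in the gas phase (above the reactant as the data set optimised it on its own) was 42.4 kcal/mol too low.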